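In `N1[N:4]([CH3:6])[CH2:1]1` the nitrogen N4 belongs to a three-membered ring made of two nitrogens and the methylene carbon C1, and it carries the methyl carbon C6, one of whose hydrogens is H6. The second ring nitrogen bears only a hydrogen. The partner `C[CH:5]=[CH2:7]` is an alkene in which C5 holds a methyl group and C7 is the unsubstituted methylene end. The product `C[CH:5]([CH3:7])[CH2:1]N[N:4]=[CH2:6]` is an open chain. Reading from one side of the equation to the other, C5-C1 forms and C7-H6 forms, while C1-N4 breaks and C6-H6 breaks. C6-N4 rises to a double bond and C5-C7 drops to a single bond. The small ring is thereby opened, C1 stays attached to the other nitrogen, and the former alkene carbons end as a branched alkyl group. At the saddle point the reacting atoms C1, N4, C6, H6, C7 and C5 form a ring of six atoms. The stationary points were optimised at B3LYP-D3(BJ)/def2-SVP; the remaining levels are single points on those structures. How high is the barrier of this step, and by how much does the number differ between the levels? On conventions, what follows is electronic energy at B3LYP-D3(BJ)/def2-SVP in the gas phase wherever nothing else is named, with each barrier counted from the separated molecules. For the geometry's own level the calculation finds a barrier of 58.2 kcal/mol in electronic energy above the separated molecules at B3LYP-D3(BJ)/def2-SVP in the gas phase. The same functional taken in its plain form yields a barrier of 64.1 kcal/mol in electronic energy above the separated molecules at B3LYP/def2-SVP//B3LYP-D3(BJ)/def2-SVP in the gas phase. Next comes a barrier of 67.9 kcal/mol in electronic energy above the separated molecules at M06-2X/def2-TZVP//B3LYP-D3(BJ)/def2-SVP in the gas phase. The fourth value is a barrier of 68.1 kcal/mol in electronic energy above the separated molecules at ωB97M-V/def2-TZVP//B3LYP-D3(BJ)/def2-SVP in the gas phase. The differences against the geometry's own level are taken in the same order. Going from B3LYP-D3(BJ)/def2-SVP to B3LYP/def2-SVP//B3LYP-D3(BJ)/def2-SVP, in electronic energy in the gas phase, raises the barrier, counted from the separated molecules, by 5.9 kcal/mol. Going from B3LYP-D3(BJ)/def2-SVP to M06-2X/def2-TZVP//B3LYP-D3(BJ)/def2-SVP, in electronic energy in the gas phase, raises the barrier, counted from the separated molecules, by 9.7 kcal/mol. Going from B3LYP-D3(BJ)/def2-SVP to ωB97M-V/def2-TZVP//B3LYP-D3(BJ)/def2-SVP, in electronic energy in the gas phase, raises the barrier, counted from the separated molecules, by 10.0 kcal/mol.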